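Let us start at the reactant end of the path, where every bond still stands as drawn. Here is the whole step on one line: `C[N-:2][N+:5]#[C:7]C(F)(F)F.COC(C[C:1]#[CH:3])OC>>COC(C[c:1]1[n:2](C)[n:5][c:7](C(F)(F)F)[cH:3]1)OC`

The step drawn here, read from left to right, is a 1,3-dipolar cycloaddition of a nitrile imine to an alkyne.

Take the left side one molecule at a time. You have `C[N-:2][N+:5]#[C:7]C(F)(F)F`, with a chain of three atoms at its heart: N2 carries a methyl group and the formal negative charge, N5 carries the formal positive charge, and C7 carries the trifluoromethyl group. C7-N5 is drawn as a triple bond. Its partner is `COC(C[C:1]#[CH:3])OC`, where C3-C1 is a triple bond at the end of the chain. C3 bears a hydrogen atom. C1 is joined to a methylene group, and that methylene group is joined to a carbon with two methoxy groups.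

Now look across the arrow at `COC(C[c:1]1[n:2](C)[n:5][c:7](C(F)(F)F)[cH:3]1)OC`. You can read a ring of five atoms there: N2, N5, C7, C3 and C1. N2 keeps its methyl group, C7 keeps the trifluoromethyl group, and C1 keeps its side chain. Two bonds must form to close that ring, C7-C3 and N2-C1. Both of the drawn triple bonds are gone on the right. So you have two new bonds to follow and two things to settle: where the transition state stands, and how the two bonds share out the change.

Two conventions, and then we walk the path. The setting, unless another is named: electronic energy, B3LYP-D3(BJ)/def2-SVP, the gas phase, with a barrier measured from the complex of the two partners. Also, by bond order is meant the Wiberg bond order in the IAO basis.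

Where does the transition state lie on the path? 18% of the stretch of the path in which the bonds change lies before the transition state. How high is it? In the calculation, the climb to the transition state comes out as a 9.5 kcal/mol barrier at B3LYP-D3(BJ)/def2-SVP in the gas phase, in electronic energy, above the complex of the two partners. Next to it stands an 11.7 kcal/mol barrier at ωB97M-V/def2-TZVP//B3LYP-D3(BJ)/def2-SVP in the gas phase, in electronic energy, above the complex of the two partners. And how far have the forming bonds changed there? At the transition state the two forming bonds stand, on average, at 14% of their change in bond order; under 40% counts as early and over 60% as late, so it is early; the per cent of the stretch measures something else, the place on the way.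

Do C7-C3 and N2-C1 change together, or one after the other? Along the path C7-C3 changes before N2-C1. C7-C3 reaches half of its change at 42% of the stretch of the path in which the bonds change, and N2-C1 reaches half of its change at 59% of that stretch. Along the path the bonds change in one stage.

Keep your eye on the atoms C7 and C3, and on N2 and C1. Once 50% of the stretch of the path in which the bonds change lies behind, the electronic energy at B3LYP-D3(BJ)/def2-SVP in the gas phase has come to 10.3 kcal/mol below the complex of the two partners; C7-C3 measures 1.77 Å (bond order 0.82), N2-C1 measures 2.25 Å (0.51).

Now look at C7-C3 and N2-C1 once again. Once 98% of that stretch lies behind, the energy has come to -81.5 kcal/mol; C7-C3 measures 1.45 Å (bond order 1.26), N2-C1 measures 1.49 Å (1.16).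

At 98% of that stretch the path is not yet at its end: the energy there lies 30.4 kcal/mol above the minimum at the product end of the path. The whole step comes out with a reaction energy of -111.9 kcal/mol at B3LYP-D3(BJ)/def2-SVP in the gas phase, in electronic energy, between the minima at the two ends of the path.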